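`C[n:7]1[n:6][n:9][c:5](-c2ccc(F)o2)[n:2]1`

Read the ring first. A methyl group sits on N7, and a furan ring with a fluorine on it sits on C5. N2 lies between those two atoms, N6 is next to N7, and N9 is next to C5; N6 and N9 carry no group at all.

Drawn with its atom labels, the step is `C[n:7]1[n:6][n:9][c:5](-c2ccc(F)o2)[n:2]1>>C[N-:7][N+:2]#[C:5]c1ccc(F)o1.[N:6]#[N:9]`. As drawn, from left to right, this step is a loss of dinitrogen from a 2,5-disubstituted tetrazole to a nitrile imine. Two bonds break, C5-N9 and N7-N6, and N6 and N9 leave as `N#N`. The organic fragment is drawn as `C[N-:7][N+:2]#[C:5]c1ccc(F)o1`, with a triple bond between C5 and N2, a positive charge on N2 and a negative charge on N7, which keeps its methyl group.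

The forecaster reasoned that N7-N6 joined two nitrogens with lone pairs and so would be the weaker bond, the one to lengthen first. The forecaster expected C5-N9 to stretch second, with conjugation into the furan ring keeping C5 bound for longer. It pictured one transition state and no intermediate, with the two bonds finishing their cleavage together. The transition state should be roughly central. The ring would have to open a good deal before the energy turned over, but the forecaster mistakenly held that the high energy of the nitrile imine should stop the saddle from coming very late; by Hammond's postulate, a high-energy product favours a later saddle. The forecaster argued that losing the stable ring would make the step costly, and it judged that the furan ring and its fluorine sat too remote to lower the barrier more than mildly, though it was wrong to call the furan remote, as that ring is bonded directly to C5.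

Now to the calculation. Barriers are counted from the minimum at the reactant end of the path; unless something else is named they are given in electronic energy, in the gas phase, at B3LYP-D3(BJ)/def2-SVP. The bond orders are of Wiberg's kind, in the IAO basis.

Take C5-N9 and N7-N6. 2% into the stretch of the path in which the bonds change, the electronic energy at B3LYP-D3(BJ)/def2-SVP in the gas phase stands at 10.5 kcal/mol above the minimum at the reactant end of the path; C5-N9 is 1.38 Å long (bond order 1.26), N7-N6 is 1.43 Å long (1.18).

Where does the transition state lie? The transition state lies at 52% of the stretch of the path in which the bonds change. The blind forecast that the transition state would be central does not hold: judged by how far the bond changes have come at the transition state, 65% on average (under 40% early, over 60% late), the transition state is late; the per cent of the stretch says where it lies on the way, which is another measure.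

As for the shape of the energy profile, the blind forecast that the path would run in one stage holds: the path runs in one stage.

Which of the two breaking bonds moves first? The forecast that N7-N6 would change before C5-N9 along the path stays open: the calculation does not settle it.

How high is the climb? The calculation gives a barrier of 51.0 kcal/mol in electronic energy above the minimum at the reactant end of the path at ωB97M-V/def2-TZVP//B3LYP-D3(BJ)/def2-SVP in the gas phase. The path's own figure is a barrier of 43.6 kcal/mol in electronic energy above the minimum at the reactant end of the path at B3LYP-D3(BJ)/def2-SVP in the gas phase. The blind forecast of 40.0 kcal/mol for the barrier in electronic energy above the minimum at the reactant end of the path at B3LYP-D3(BJ)/def2-SVP in the gas phase came out 3.6 kcal/mol too low.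

Back to C5-N9 and N7-N6. 97% into the stretch of the path in which the bonds change, the electronic energy at B3LYP-D3(BJ)/def2-SVP in the gas phase stands at 29.6 kcal/mol above the minimum at the reactant end of the path; C5-N9 is 2.40 Å long (bond order 0.08), N7-N6 is 2.49 Å long (0.08).

The point at 97% of that stretch is not the path's end: its energy stands 8.6 kcal/mol above the minimum at the product end of the path. The step has a reaction energy of 21.0 kcal/mol in electronic energy between the minima at the two ends of the path at B3LYP-D3(BJ)/def2-SVP in the gas phase.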